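`CCOC(=O)[C:1]1=[CH:3][CH2:5][S:8](=O)(=O)[C@@H:4]1C`

The ethyl ester group sits on C1 and a methyl group sits on C4, and these two carbons are bonded to each other in the starting ring, `CCOC(=O)[C:1]1=[CH:3][CH2:5][S:8](=O)(=O)[C@@H:4]1C`. C4 also holds one hydrogen, which makes it a stereocentre, and its other ring neighbour is the sulfur S8. S8 carries two oxygens and is bonded to C4 and to C5, so the compound is a sulfone. C5 is a methylene carbon lying between S8 and C3. C3 holds one hydrogen and is joined to C1 by the one carbon-carbon double bond of the ring. Going round gives C1, C3, C5, S8 and C4, a ring of five atoms.

The whole reaction as drawn is `CCOC(=O)[C:1]1=[CH:3][CH2:5][S:8](=O)(=O)[C@@H:4]1C>>CCOC(=O)/[C:1]([CH:3]=[CH2:5])=[CH:4]\C.O=[S:8]=O`. Setting the two sides against each other, the sulfur leaves with both its oxygens as sulfur dioxide, `O=[S:8]=O`. The four ring carbons remain linked as one open chain, C5, C3, C1, C4, in the diene `[CH2:5]=[CH:3]/[C:1](=[CH:4]/C)C(=O)OCC`. Two bonds break, C5-S8 and C4-S8, and no two atoms that were apart become bonded. The rest is a shift of double bonds along the chain: C5-C3 rises to a double bond, C1-C4 rises to a double bond, and C3-C1 drops to a single bond. The ester group ends up on C1, an inner carbon of the diene, and the methyl group on C4, an end carbon, while C5 becomes a bare methylene end. C4 stops being a stereocentre, and in the diene as drawn the methyl group and the ester group share one side of the C1-C4 double bond.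

Each number in a solvent rests on single points at the gas-phase geometries, in electronic energy at B3LYP-D3(BJ)/def2-SVP, and is set against the gas phase; the barrier is counted from the minimum at the reactant end of the path; up to 0.5 kcal/mol counts as about the same. The calculation gives this step a barrier of 20.0 kcal/mol in the gas phase. The conductor-like model raises the barrier by 1.8 kcal/mol in acetonitrile and raises it by 1.0 kcal/mol in toluene. SMD raises the barrier by 1.7 kcal/mol in acetonitrile and raises it by 0.8 kcal/mol in toluene. For each solvent the two continuum models, the conductor-like one and SMD, give barriers within 0.5 kcal/mol of each other. Charges are IAO charges. The labelled atoms are the five ring atoms as drawn, C1, C3, C4, C5 and S8: at them C5-S8 and C4-S8 break, C5-C3 and C1-C4 rise to double bonds, and C3-C1 drops to a single bond. The labelled atoms bear 0.61 e less charge, whatever its sign, at the transition state than at the reactant end of the path. Take 100 steps computed alike whose labelled atoms bear over 0.10 e less charge, signs aside, at the transition state: acetonitrile in the conductor-like model lowers the barrier in 31 of them, leaves it about the same in 36 and raises it in 33; this step is among the 33 with the higher barrier; in SMD acetonitrile raises this step's barrier. B3LYP-D3(BJ)/def2-SVP puts this step's gas-phase barrier too low: on the same geometries ωB97M-V/def2-TZVP gives 33.6 kcal/mol.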